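The reactant of the boat E-alkene path is `[CH2:2]=[CH:9][O:8][C@H:6]([CH:5]=[CH2:7])c1ccc(OC)cc1`. The Z-alkene paths start from `[CH2:2]=[CH:9][O:8][C@@H:6]([CH:5]=[CH2:7])c1ccc(OC)cc1`, with the same atoms joined in the same way and the opposite sense at C6. These drawings are mirror images, and either enantiomer can take any of the paths. C6 carries a para-methoxyphenyl group, one hydrogen, O8 and the vinyl carbon C5, and C5 is double-bonded to the methylene end C7. On its other side O8 is bound to C9, and C9 is double-bonded to the methylene end C2. The labelled reaction of the boat E-alkene path is `COc1ccc([C@H:6]([O:8][CH:9]=[CH2:2])[CH:5]=[CH2:7])cc1>>COc1ccc(/[CH:6]=[CH:5]/[CH2:7][CH2:2][CH:9]=[O:8])cc1`. C2-C7 forms and O8-C6 breaks in the same step. C9-O8 rises to a double bond and C6-C5 rises to a double bond, while C2-C9 drops to a single bond and C5-C7 drops to a single bond. An aldehyde group stands at C9 in the product, and the aryl group stands on the alkene at C6. The same bonds change on all four paths, and each path goes by two names. The six reacting atoms of the ring form a chair or a boat at the saddle point, and the product is the E-alkene `COc1ccc(/C=C/CCC=O)cc1` or the Z-alkene `COc1ccc(/C=C\CCC=O)cc1`.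

The forecaster reasoned that the chair would be better than the boat. It argued that the boat would bring the two partial pi systems face to face and eclipsed, whereas the chair would stagger them. That penalty was thought to exceed the one from a substituent in the wrong orientation. The aryl group on C6 would sit pseudoequatorial on the way to the E-alkene and pseudoaxial on the way to the Z-alkene. The pseudoaxial place would put the ring over the forming bond and would cost energy. The forecaster expected that the barriers would rise in this order: chair E-alkene, chair Z-alkene, boat E-alkene, boat Z-alkene.

The level is ωB97M-V/def2-TZVP//B3LYP-D3(BJ)/def2-SVP in the gas phase, the energies are given in electronic energy and a barrier is counted from the reactant at its lowest located minimum, unless something else is named. As to the sequence of the four paths, the blind forecast that the barriers would rise in the order the chair E-alkene path, the chair Z-alkene path, the boat E-alkene path and the boat Z-alkene path holds: in rising order of the barrier in electronic energy above the reactant at its lowest located minimum at ωB97M-V/def2-TZVP//B3LYP-D3(BJ)/def2-SVP in the gas phase: the chair E-alkene path, 29.9 kcal/mol; the chair Z-alkene path, 31.4 kcal/mol; the boat E-alkene path, 34.3 kcal/mol; the boat Z-alkene path, 36.1 kcal/mol.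

The transition states themselves come next. For how far each bond has come, the bond orders are of Wiberg's kind, in the IAO basis, at B3LYP-D3(BJ)/def2-SVP. On the first of the boat paths, C2-C7 has made 19% of its change in bond order at the transition state of the boat E-alkene path, while O8-C6 has made 64% of its change in bond order. The chair Z-alkene structure gives a second pair of values: C2-C7 has made 27% of its change in bond order at the transition state of the chair Z-alkene path, while O8-C6 has made 58% of its change in bond order. The remaining boat structure reads in the same terms: C2-C7 has made 24% of its change in bond order at the transition state of the boat Z-alkene path, while O8-C6 has made 63% of its change in bond order. The chair E-alkene structure completes the set: C2-C7 has made 23% of its change in bond order at the transition state of the chair E-alkene path, while O8-C6 has made 58% of its change in bond order. Across the set, the transition state is central in all four paths.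

The optimised distances give the same four structures in ångström. For the forming bond, in rising order of the length of C2-C7 at the transition state: the chair Z-alkene path, 2.46 Å; the chair E-alkene path, 2.53 Å, and the boat Z-alkene path, 2.54 Å, about the same; the boat E-alkene path, 2.64 Å. For the breaking bond, in rising order of the length of O8-C6 at the transition state: the chair E-alkene path, 1.97 Å, and the chair Z-alkene path, 1.97 Å, about the same; the boat Z-alkene path, 2.03 Å, and the boat E-alkene path, 2.04 Å, about the same.

The two chair paths differ in their alkene, and the calculation separates them: the barrier in electronic energy above the reactant at its lowest located minimum at ωB97M-V/def2-TZVP//B3LYP-D3(BJ)/def2-SVP in the gas phase of the chair Z-alkene path lies 1.5 kcal/mol above that of the chair E-alkene path. The chair E-alkene path is favoured over the chair Z-alkene path, of the paths computed. The two boat paths can be set against the same chair E-alkene path. For the E-alkene pair, the barrier in electronic energy above the reactant at its lowest located minimum at ωB97M-V/def2-TZVP//B3LYP-D3(BJ)/def2-SVP in the gas phase of the boat E-alkene path lies 4.4 kcal/mol above that of the chair E-alkene path. For the boat Z-alkene path, the barrier in electronic energy above the reactant at its lowest located minimum at ωB97M-V/def2-TZVP//B3LYP-D3(BJ)/def2-SVP in the gas phase of the boat Z-alkene path lies 6.2 kcal/mol above that of the chair E-alkene path.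

Does the O8-C6 distance at the transition state go along with the barrier?

Among the four paths, in every pair that differs in both, the lower barrier in electronic energy above the reactant at its lowest located minimum at ωB97M-V/def2-TZVP//B3LYP-D3(BJ)/def2-SVP in the gas phase goes with the shorter O8-C6 distance at the transition state; in two further pairs the barrier differs though that distance does not.

The two alkene products come next. In rising order of the reaction energy in electronic energy between the reactant and the product, each at its lowest located minimum at ωB97M-V/def2-TZVP//B3LYP-D3(BJ)/def2-SVP in the gas phase: the boat E-alkene path, -19.6 kcal/mol, and the chair E-alkene path, -19.6 kcal/mol, about the same; the boat Z-alkene path, -18.2 kcal/mol, and the chair Z-alkene path, -18.2 kcal/mol, about the same.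

Does the reaction energy go along with the barrier here?

Among the four paths, in three of the four pairs that differ in both, the lower barrier in electronic energy above the reactant at its lowest located minimum at ωB97M-V/def2-TZVP//B3LYP-D3(BJ)/def2-SVP in the gas phase goes with the lower reaction energy between the reactant and the product, each at its lowest located minimum, in the other one with the higher; in two further pairs the barrier differs though the reaction energy does not.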